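How do these two molecules join, and what barrier does the step have?

The ring in which the bonds change belongs to the reaction `[CH:2]#[N+:3][NH-:8].CCO[C:4](C)=[CH2:6]>>CCO[C@@:4]1(C)[NH:8][N:3]=[CH:2][CH2:6]1`: at the saddle point the reacting atoms C2, N3, N8, C4 and C6 form a ring of five atoms. The step drawn here, read from left to right, is a 1,3-dipolar cycloaddition of a nitrile imine to an alkene.

Start with the nitrile imine, `[CH:2]#[N+:3][NH-:8]`. It is a chain of three heavy atoms. C2 carries one hydrogen and is joined to N3 by a triple bond. N3 carries the formal positive charge and no hydrogen. N8, at the other end of the chain, is joined to N3 by a single bond, carries one hydrogen and bears the formal negative charge. The two charges sit on neighbouring atoms, and the molecule as a whole is neutral.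

The alkene is `[CH2:6]=[C:4](C)OCC`. C6 is its methylene end, with two hydrogens and the double bond to C4. C4 carries a methyl group and an ethoxy group, the latter joined through its oxygen. The two ends of the double bond therefore differ as drawn: C6 has no substituent, and C4 has two.

Now the bonds. Two bonds form. C2-C6 joins the carbon end of the nitrile imine to the methylene end of the alkene, and N8-C4 joins the nitrogen end of the chain to the substituted carbon. C2-N3 drops to a double bond, and C6-C4 drops to a single bond.

What is new in the product, `CCO[C@:4]1(C)[CH2:6][CH:2]=[N:3][NH:8]1`, is a five-membered ring with two adjacent nitrogens. C4 now bears the methyl group, the ethoxy group, C6 and N8, and is a stereocentre, drawn as one hand. C6 is a ring methylene, C2 bears one hydrogen and a double bond to N3, N8 bears its hydrogen, and the formal charges are gone.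

In this class two molecules meet at the saddle point; level, geometries and harmonic frequencies: B3LYP-D3(BJ)/def2-SVP; ideal gases, 298.15 K, 1 atm each; barriers count from the separated molecules. Added here are the changes in zero-point energy and thermal enthalpy and the entropy term, which is minus the temperature times the change in entropy. The barrier goes from 6.0 kcal/mol in electronic energy to 17.9 kcal/mol in free energy: by +11.9 kcal/mol. Two molecules become one unit at the saddle point, so free motion turns into vibration: the entropy term alone comes to +11.2 kcal/mol. Four in five of 176 counted reactions of the class show a correction from +12.5 kcal/mol to +14.3 kcal/mol, median +13.2 kcal/mol; here it lies under that range. A margin of 1.1 kcal/mol around the electronic barrier plus 13.2 kcal/mol took in at least four in five of these reactions: keep it for a further reaction. For this reaction the sum is 19.2 kcal/mol, the computed barrier 17.9 kcal/mol: a gap of 1.3 kcal/mol, outside the margin.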